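`c1(Oc2c(cccc2)C(C)(C)C)nc(c[c:7]c1N(C(=O)Nc1ccc(OC(F)(F)F)cc1)C[CH:1]=[CH2:3])C`

The bonds to watch here are C3-C7 and C3-C1, both read off the drawn reaction: `c1(Oc2c(cccc2)C(C)(C)C)nc(c[c:7]c1N(C(=O)Nc1ccc(OC(F)(F)F)cc1)C[CH:1]=[CH2:3])C>>n1c(Oc2c(C(C)(C)C)cccc2)c2[c:7](cc1C)[CH2:3][CH:1]CN2C(Nc1ccc(cc1)OC(F)(F)F)=O`. C3-C7 forms, and no bond is drawn as breaking. C3-C1, the double bond of the allyl group, becomes single. C7 is a ring carbon of the pyridine and bears the unpaired electron in the reactant; in the product that electron sits on C1. The ring carbon next to C7 carries the nitrogen of the urea, and this nitrogen also holds the allyl group, so the reacting atoms belong to one molecule. C3 is the terminal methylene of that group, while C1 is its inner carbon. The next ring carbon along bears the aryloxy group with its tert-butyl substituent. As drawn, the step is a six-membered ring closure by an aryl radical on an allyl group.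

How close are C3 and C7 in the transition structure, and how far has C3-C1 stretched there? The double bond appears as C3-C1 at 1.32 Å at the reactant end. For the forming bond and its neighbour the computation finds a C3-C7 separation of 2.32 Å at the saddle and C3-C1 at 1.35 Å at the saddle. The closed ring has C3-C7 measuring 1.51 Å at the end of the path and C3-C1 at 1.49 Å at the product end.

How high is the climb to this geometry, and where does the step finish? For these energies, gas-phase free energy (low modes treated after Grimme, 1 atm and 298 K) is meant, counted from the reactant-side minimum. Both geometries and energies come from OrbMol v2, which is a neural network potential. This step has a barrier of 5.6 kcal/mol. The closure comes with a -36.4 kcal/mol reaction energy between the two end minima. A single starting conformer lies behind the barrier. The potential was fitted to ωB97M-V in def2-TZVPD.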